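I start at the reactant end, with two separate molecules and every bond as drawn: `CCC/[C:7](C)=[S+:2]/[O-:3].COC[C:4]#[CH:1]>>CCC[C@@:7]1(C)[S:2][O:3][CH:1]=[C:4]1COC`. As drawn, from left to right, this step is a 1,3-dipolar cycloaddition of a sulfine (a thiocarbonyl oxide) to an alkyne. This sulfine has two forms, and this step starts from the one with the larger group on carbon across from the oxygen; its barrier and reaction energy count from that form alone.

I read the left side. C7 carries a methyl group and a propyl chain. C7 is double-bonded to S2, and S2 carries the positive charge. S2 is joined to O3, and O3 carries the negative charge. So the chain of three atoms C7, S2, O3 has two ends, C7 and O3.

Now the second molecule. C4 and C1 are joined by a triple bond. C1 carries one hydrogen. C4 carries a methylene group, and that methylene is joined through an oxygen to a methyl group.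

Now the right side. C7-C4 is a new bond. O3-C1 is a new bond. So two bonds form, and the two molecules become one. No bond breaks as drawn. The hydrogen stays on C1, and the methoxymethyl group stays on C4. I walk round the ring: C7, S2, O3, C1, C4, back to C7. That makes five ring atoms. C7-S2 drops to a single bond. C4-C1 is triple on the left and double on the right. S2 and O3 carry no formal charge on the right.

The structures are read. Now I need energies and bond orders. Energies are given in electronic energy at B3LYP-D3(BJ)/def2-SVP in the gas phase and a barrier is counted from the complex of the two partners, unless something else is named. The bond orders are of Wiberg's kind, in the IAO basis.

I look at C7 and C4, then at O3 and C1. 1% into the stretch of the path in which the bonds change, the electronic energy at B3LYP-D3(BJ)/def2-SVP in the gas phase stands at 12.2 kcal/mol above the complex of the two partners; C7-C4 is 2.68 Å long (bond order 0.06), O3-C1 is 2.46 Å long (0.07).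

Where does the transition state lie? The transition state lies at 38% of the stretch of the path in which the bonds change. How high is it? I commit to a barrier that comes to 21.5 kcal/mol above the complex of the two partners, in electronic energy at B3LYP-D3(BJ)/def2-SVP in the gas phase. Beside it I set a barrier that comes to 29.0 kcal/mol above the complex of the two partners, in electronic energy at ωB97M-V/def2-TZVP//B3LYP-D3(BJ)/def2-SVP in the gas phase.

How far have the two forming bonds moved there? At the transition state the two forming bonds stand, on average, at 31% of their change in bond order; under 40% counts as early and over 60% as late, so it is early; the per cent of the stretch measures something else, the place on the way. The path runs in one stage.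

I turn back to C7-C4 and O3-C1, the two bonds that close the ring. 99% into the stretch of the path in which the bonds change, the electronic energy at B3LYP-D3(BJ)/def2-SVP in the gas phase stands at 32.2 kcal/mol below the complex of the two partners; C7-C4 is 1.64 Å long (bond order 0.93), O3-C1 is 1.39 Å long (1.03).

From the point at 99% of that stretch the energy has 19.8 kcal/mol yet to fall to the minimum at the product end of the path. The calculation gives a reaction energy of -52.0 kcal/mol between the minima at the two ends of the path, in electronic energy at B3LYP-D3(BJ)/def2-SVP in the gas phase. A basis as small as def2-SVP describes oxidised sulfur poorly. On the same geometries the more reliable ωB97M-V/def2-TZVP gives this step a reaction energy of -42.6 kcal/mol.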